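At first sight of the structures, the forecaster thought of two sulfur atoms contending for one ethyl carbon. The step as drawn is `CC(=O)C[S:8]C.C[CH2:6][S+:9](C)C>>CC(=O)C[S@@+:8](C)[CH2:6]C.C[S:9]C`. As drawn, from left to right, this step is a bimolecular transfer of an alkyl group from an onium salt to a sulfide. Partner A is `C[S:8]CC(C)=O`, which bears S8, and partner B is `C[CH2:6][S+:9](C)C`, which bears C6 and S9.

The drawing can be read directly. In partner A, S8 carries a methyl group and a methylene group, and that methylene group is joined to the carbonyl carbon of an acetyl group. In partner B, S9 bears the formal positive charge and three carbon groups: two methyl groups and the ethyl group, which is attached through C6. S8-C6 forms and C6-S9 breaks. C6 keeps its methyl group, S9 leaves in `CSC`, and the formal positive charge ends on S8 in `CC[S@+](C)CC(C)=O`.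

The forecaster reasoned that the entering and leaving groups were both neutral sulfur centres of similar character. The forecaster concluded that both partial bonds to C6 should be long. It reasoned that the ketone would make S8 a weaker nucleophile. The forecaster judged that the step would be slightly uphill. Both effects were expected to leave S8-C6 a touch shorter than C6-S9. The forecaster concluded that the transition state would be central. A transfer at this carbon was expected to cost more than a methyl transfer, since the methyl group on C6 should add to the barrier. The forecaster reasoned that the ketone would add to the barrier as well. It concluded that the barrier would be moderate.

The calculation locates a saddle point with a single imaginary frequency of 400i cm-1, and along the path the bonds change in one stage. The starting sulfonium ion shows a C6-S9 distance of 1.83 Å at the reactant end of the path, and the new sulfonium ion shows an S8-C6 distance of 1.83 Å at the product end of the path. Between these two ends, the optimised saddle point has an S8-C6 distance of 2.44 Å at the transition state. The forecast of 2.32 Å for S8-C6 was 0.12 Å too short, which counts as a hit. The bond to the departing sulfur there measures a C6-S9 distance of 2.50 Å. The forecast of 2.38 Å for C6-S9 was 0.12 Å too short, which counts as a hit. Set side by side, C6-S9 at the transition state, 2.50 Å, is longer than S8-C6, 2.44 Å.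

The next question is how far the bonding has travelled, and here the bond orders are of Wiberg's kind, in the IAO basis and the charges are IAO charges, at B3LYP-D3(BJ)/ma-def2-SVP (with p functions on hydrogen). The saddle point carries an S8-C6 bond order of 0.42 at the transition state and a C6-S9 bond order of 0.38. S8-C6 stands at 44% of its change in bond order, and C6-S9 stands at 60% of its change in bond order. The two forming and breaking bonds have made 52% of their change in bond order on average, and the structure has a synchronicity of 0.84 at the transition state. Turning to the motion across the saddle, S8-C6 makes up 50% of the stretching of the two forming and breaking bonds in the imaginary mode, and C6-S9 makes up 50% of the stretching of the two forming and breaking bonds in the imaginary mode. The blind forecast that the transition state would be central holds: the transition state is central.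

Electrons move across the two partners as well. On the attacking side, the charges run from S8 with a charge of 0.07 e at the reactant end of the path to S8 with a charge of 0.31 e at the transition state. On the departing side, they run from S9 with a charge of 0.73 e at the reactant end of the path to S9 with a charge of 0.27 e at the transition state. Counted over whole partners, partner A has given up 0.37 e of charge at the transition state, and partner B has taken up 0.37 e of charge at the transition state. For the frontier orbitals of the two partners, the gap from the HOMO of partner B to the LUMO of partner A at B3LYP-D3(BJ)/ma-def2-SVP (with p functions on hydrogen), 8.3 eV, is larger than the gap from the HOMO of partner A to the LUMO of partner B at B3LYP-D3(BJ)/ma-def2-SVP (with p functions on hydrogen), 6.0 eV.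

That leaves the energies, and the level is ωB97M-V/def2-TZVP//B3LYP-D3(BJ)/ma-def2-SVP (with p functions on hydrogen) in a conductor-like polarizable continuum model of acetonitrile and the energies are given in electronic energy, unless something else is named; a barrier is counted from the separated molecules; the geometries were optimised in that medium too. The price of bringing the partners into their saddle-point shapes is uneven: the electronic distortion energy of partner B at B3LYP-D3(BJ)/ma-def2-SVP (with p functions on hydrogen) in a conductor-like polarizable continuum model of acetonitrile, 32.6 kcal/mol, is larger than that of partner A, 1.3 kcal/mol. Against this cost stands an electronic interaction energy of -13.9 kcal/mol between the two distorted partners at the transition state at B3LYP-D3(BJ)/ma-def2-SVP (with p functions on hydrogen) in a conductor-like polarizable continuum model of acetonitrile. The 1.3 kcal/mol of electronic energy to distort partner A, the 32.6 kcal/mol of electronic energy to distort partner B and the electronic interaction energy of -13.9 kcal/mol between them add up to the barrier of 20.0 kcal/mol in electronic energy above the separated molecules at B3LYP-D3(BJ)/ma-def2-SVP (with p functions on hydrogen) in a conductor-like polarizable continuum model of acetonitrile. The overall balance of the step is a reaction energy of 3.3 kcal/mol in electronic energy between the separate, relaxed molecules of the two sides at ωB97M-V/def2-TZVP//B3LYP-D3(BJ)/ma-def2-SVP (with p functions on hydrogen) in a conductor-like polarizable continuum model of acetonitrile. The climb to the saddle point comes out as a barrier of 27.6 kcal/mol in electronic energy above the separated molecules at ωB97M-V/def2-TZVP//B3LYP-D3(BJ)/ma-def2-SVP (with p functions on hydrogen) in a conductor-like polarizable continuum model of acetonitrile. The blind forecast of 22.0 kcal/mol for the barrier in electronic energy above the separated molecules at ωB97M-V/def2-TZVP//B3LYP-D3(BJ)/ma-def2-SVP (with p functions on hydrogen) in a conductor-like polarizable continuum model of acetonitrile was 5.6 kcal/mol too low.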